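How far apart are the two ring-closing atoms at the saddle point of this step, and how much energy does the climb there take?

Start with the drawing: `C[C:5]#[N+:7][CH-:1]/[C:4](C)=[N:2]/C1CC1>>C[c:5]1[n:7][cH:1][c:4](C)[n:2]1C1CC1`. The step drawn here, read from left to right, is a ring closure of a C-imidoyl nitrile ylide to an imidazole.

The chain runs C5, N7, C1, C4, N2. C5 carries a methyl group and is drawn triple to N7, which bears the formal positive charge. C1 carries one hydrogen and the formal negative charge. C4 carries the second methyl group and is drawn double to N2, and N2 carries the cyclopropyl group. One bond has to form, C5-N2, and it closes a five-membered ring of C5, N7, C1, C4 and N2. Nothing breaks as drawn. Inside the ring, C1-C4 rises to a double bond, C5-N7 drops to a double bond and C4-N2 drops to a single bond.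

So the open points are these. How far apart are C5 and N2 at the saddle point? How much of the bond change has happened there? Has charge moved between the two ends?

The calculation locates a saddle point with a single imaginary frequency of 117i cm-1. Its geometry has C5-N2 at 2.60 Å at the transition state, and the closed ring has C5-N2 at 1.38 Å at the product end of the path.

Now the bonding. Charges are IAO charges and bond orders are Wiberg bond orders in the IAO basis, at B3LYP-D3(BJ)/def2-SVP. For the ring bond, the optimised structure has C5-N2 with a bond order of 0.18 at the transition state. C5-N2 stands at 9% of its change in bond order. Around the chain, the same structure has C1-C4 with a bond order of 1.14, C5-N7 with a bond order of 2.05 and C4-N2 with a bond order of 1.69. The transition state is early.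

On to the charges at the two ends of the closing bond. C5 has a charge of 0.02 e on C5 at the reactant end of the path and a charge of 0.07 e on C5 at the transition state. N2 has a charge of -0.32 e on N2 at the reactant end of the path and a charge of -0.32 e on N2 at the transition state.

How high is the climb? What follows is electronic energy at ωB97M-V/def2-TZVP on geometries from B3LYP-D3(BJ)/def2-SVP in the gas phase wherever nothing else is named, with each barrier counted from the minimum at the reactant end of the path. The calculation finds a barrier of 1.2 kcal/mol in electronic energy above the minimum at the reactant end of the path at ωB97M-V/def2-TZVP//B3LYP-D3(BJ)/def2-SVP in the gas phase.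

And where does the step end? The imidazole lies at a -65.9 kcal/mol reaction energy in electronic energy between the minima at the two ends of the path at ωB97M-V/def2-TZVP//B3LYP-D3(BJ)/def2-SVP in the gas phase.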